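On seeing `C[C:9](=[CH:5]/O)/[C:4](O)=[CH:2]\N` drawn beside `C[C:9]12[CH:5](O)[C:4]1(O)[CH:2]2N`, the forecaster thought of an intramolecular closure of a conjugated four-carbon chain onto itself. The drawn structures show what has to happen. C9 bears the methyl group, C5 and C4 each bear a hydroxyl group, and C2 bears the amino group. C4-C5 forms and C9-C2 forms, while C4-C2 drops to a single bond and C9-C5 drops to a single bond. The bond that joins C9 and C4 in the open chain becomes the edge shared by two three-membered rings in the product.

The forecaster reasoned that a closure of this kind could not make both new bonds in one even motion. It expected a transition state with unpaired character, in which one new bond would be almost complete and the other would still be open. The forecaster argued that the choice between the two bonds should depend on where the unpaired electrons would sit most comfortably. Closing C4-C5 would leave that character on C9 and C2. The forecaster judged C9 to be a good place for it because of the methyl group, and it judged C2 to be a good place because of the lone pair of the amino nitrogen. C4-C5 was therefore expected to stand close to a normal single bond at the saddle point, and C9-C2 was expected to remain clearly longer than a bond. On the position of the saddle point, the forecaster assumed that the open chain would give up the conjugation that reaches into its oxygen and nitrogen lone pairs. It reasoned that the bicyclic product would lie high in energy, so that the transition state should come late and look like the product. For the barrier, the forecaster thought that nearly the whole energetic cost of the bicycle and of the lost conjugation would have to be paid ahead of any return from the new bonds. It expected the substituents to help the transition state somewhat, but it expected them to help the starting chain as well.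

Geometry comes before energy. In the optimised saddle point the reacting atoms form a ring of four, and it shows a C4-C5 distance of 1.51 Å at the transition state. The forecast of 1.62 Å for C4-C5 is 0.11 Å longer than the calculated value and counts as a hit. Across the ring, the same structure has a C9-C2 distance of 2.46 Å. For this second contact, the forecast of 2.12 Å for C9-C2 is 0.34 Å shorter than the calculated value.

How far each bond has come is a question of bond orders, and by bond order is meant the Wiberg bond order in the IAO basis, by charge the IAO charge, at B3LYP-D3(BJ)/def2-SVP. On that scale C4-C5 has made 89% of its change in bond order at the transition state, whereas C9-C2 has made 17% of its change in bond order. Over the pair, the two forming bonds have made 53% of their change in bond order on average. As to where the saddle point lies along the path, the blind forecast that the transition state would be late does not hold: the transition state is central.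

The height of the saddle point remains. For the energy, what follows is electronic energy at ωB97M-V/def2-TZVP on geometries from B3LYP-D3(BJ)/def2-SVP in the gas phase wherever nothing else is named, with each barrier counted from the minimum at the reactant end of the path. The closure of the chain to the bicycle has a barrier in electronic energy above the minimum at the reactant end of the path at ωB97M-V/def2-TZVP//B3LYP-D3(BJ)/def2-SVP in the gas phase that comes to 67.5 kcal/mol. Against that number, the blind forecast of 58.0 kcal/mol for the barrier in electronic energy above the minimum at the reactant end of the path at ωB97M-V/def2-TZVP//B3LYP-D3(BJ)/def2-SVP in the gas phase lies 9.5 kcal/mol under the calculated value.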